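In the alkyne `[CH:4]#[C:7]C`, C7 carries a methyl group and C4 carries a hydrogen, and a triple bond joins the two carbons. In the sulfenic acid `[OH:2][S:8]c1ccc(Br)cc1`, S8 carries a para-bromophenyl ring and the oxygen O2, and O2 carries the hydrogen H2. With labels on the reacting atoms, the reaction as drawn is `C[C:7]#[CH:4].Brc1ccc([S:8][OH:2])cc1>>C[C:7](=[CH2:4])[S@@:8](c1ccc(Br)cc1)=[O:2]`.

As drawn, from left to right, this step is a syn addition of a sulfenic acid to an alkyne over five centres, giving the vinyl sulfoxide.

Which bonds change at the oxygen end of the acid? O2-H2 breaks, and C4-H2 forms at the alkyne carbon that carries a hydrogen in the reactant.

Which carbon takes the sulfur? C7-S8 forms in the same step, at the alkyne carbon with the methyl group. Sulfur and the incoming hydrogen therefore end up on different carbons of the former triple bond.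

What is new in the product `[CH2:4]=[C:7](C)[S@:8](=[O:2])c1ccc(Br)cc1`? C7 bears S8 beside its methyl group, C4 bears two hydrogens, the former H2 among them, and a double bond joins C4 to C7. S8 bears C7, the ring and O2, and its bond to O2, single in the acid, is drawn double.

B3LYP-D3(BJ)/def2-SVP for energies, geometries and harmonic frequencies alike, ideal gases at 298.15 K and 1 atm each; in this class two molecules meet at the saddle point, and barriers count from the separated molecules. To reach a free energy of activation the electronic barrier is corrected for zero-point energy, for thermal enthalpy and, through minus the temperature times its change, for entropy. The correction of +9.8 kcal/mol carries this step's electronic barrier, 7.0 kcal/mol, to the barrier in free energy, 16.8 kcal/mol. The entropy term alone comes to +12.2 kcal/mol: at the saddle point two molecules move as one unit, and free motion has turned into vibration.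

+10.7 kcal/mol is the median correction over 338 of the class's steps, and +9.4 kcal/mol to +12.2 kcal/mol holds four in five of them; the step told here lies inside that range. The rule to carry over: electronic barrier plus 10.7 kcal/mol gives the barrier in free energy, within 1.5 kcal/mol for at least four in five counted steps. On this step the rule predicts 17.7 kcal/mol, the calculation finds 16.8 kcal/mol, 0.9 kcal/mol away, inside the margin.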